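The forecaster saw the structures and the bonds that change, and it saw no number from the calculation. I begin with the same drawing: `c1(c(Cn2[c:1](nc3n(C)cnc3c2=O)[Cl:8])cccc1)Cl.c1cc(cc[c:4]1[O-:7])F>>c1nc2c(=O)n(Cc3ccccc3Cl)[c:1](nc2n1C)[O:7][c:4]1ccc(cc1)F.[Cl-:8]`

I read it slowly. C1 bears Cl8 and sits between two ring nitrogens. One of those nitrogens bears the chlorobenzyl group. In the other partner, C4 bears O7, and O7 carries the negative charge. C1-O7 forms. C1-Cl8 breaks. Chloride leaves as the second product. What happens here is an attack of an anion at a halogen-bearing aromatic carbon.

Now I retell the forecast. The forecaster reasoned that C1 was a strongly activated carbon. The incoming charge should spread onto the ring nitrogen and toward the carbonyl group. The forecaster thought the amide nitrogen and the imidazole ring would temper this somewhat. The para fluorine should weaken the phenoxide slightly as a donor. The forecaster argued that a bare oxygen anion would remain a very strong nucleophile. The chlorobenzyl group should hinder the approach somewhat and add a little to the barrier. The forecaster reasoned that the attraction between ion and molecule would have to be paid back in part. The forecaster pictured a single transition state for the step. The new carbon-oxygen bond should be well formed there. C1-Cl8 should be clearly stretched there.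

I turn to the calculation. Both geometries and energies come from OrbMol v2 (a neural network potential). Here is my convention: the scale is gas-phase free energy (low modes after Grimme, 298 K, 1 atm), from the complex of the two partners, except where stated.

I take the energy of the whole step. The calculation gives a -30.9 kcal/mol reaction energy from one end of the path to the other, with the products still together as one complex. Then comes the height. This step has a 4.3 kcal/mol barrier. The blind forecast of 13.0 kcal/mol for the barrier ended up 8.7 kcal/mol too high. One initial conformer lies behind the barrier.

I move to the new bond. In the product I find C1-O7 of length 1.35 Å at the product end of the path. The computed saddle point has C1-O7 at 1.89 Å in the transition state. The guess of 1.85 Å for C1-O7 came out 0.04 Å too short.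

I need one definition here: GFN2-xTB yielded charges and Wiberg bond orders. The saddle point carries a C1-O7 bond order of 0.39 in the transition state, next to a C4-O7 bond order of 1.21. The same structure carries a C1-Cl8 bond order of 0.91.

One bond remains, the one that breaks. In the reactant I read C1-Cl8 at 1.73 Å at the path's reactant end. The saddle point has C1-Cl8 measuring 1.78 Å at the saddle. The forecast of 2.05 Å for C1-Cl8 proved 0.27 Å too long. The potential approximates ωB97M-V with def2-TZVPD. A shift fitted to DFT on like steps lowered the energy of the saddle point by three tenths of a kcal/mol.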